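`C/[CH:5]=[CH:4]/[CH:3]=[CH:2]/C.Clc1ccccc1[CH:9]=[O:6]`

Question: how high is the barrier of this step, and what does it come to at each level of theory available for it?

The ring in which the bonds change has six atoms at the saddle point, C2, C3, C4, C5, C9 and O6, in the reaction `C/[CH:5]=[CH:4]/[CH:3]=[CH:2]/C.Clc1ccccc1[CH:9]=[O:6]>>C[C@@H:5]1[CH:4]=[CH:3][C@H:2](C)[O:6][C@@H:9]1c1ccccc1Cl`. The transition state is endo. As drawn, from left to right, this step is a hetero-Diels-Alder reaction of a diene with a heterodienophile.

The left-hand molecule, `C/[CH:5]=[CH:4]/[CH:3]=[CH:2]/C`, has its double bonds at C5-C4 and C3-C2, with a methyl group on C5 and another on C2. The right-hand molecule, `[O:6]=[CH:9]c1ccccc1Cl`, brings the double bond C9-O6, and C9 carries a benzene ring with a chlorine on the carbon next to the point of attachment. Reading across to the product, two bonds form: C5-C9 is the new carbon-carbon bond and C2-O6 the new carbon-oxygen bond. C9-O6 drops to a single bond. C5-C4 drops to a single bond, C3-C2 drops to a single bond, and C4-C3 rises to a double bond. In the product, `C[C@@H:5]1[CH:4]=[CH:3][C@H:2](C)[O:6][C@@H:9]1c1ccccc1Cl`, O6 stands between C2 and C9.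

The saddle point and the minima on both sides were optimised at B3LYP-D3(BJ)/def2-SVP, and every other level here is a single point on those geometries. What barrier and what reaction energy belong to that level? What does the dispersion term do to the barrier? What does each single point give, and how far does its barrier stand from that of the level of the geometry?

Unless something else is named, barriers are counted from the separated molecules and given in electronic energy, in the gas phase, at B3LYP-D3(BJ)/def2-SVP. The step has a barrier of 16.5 kcal/mol above the separated molecules, in electronic energy at B3LYP-D3(BJ)/def2-SVP in the gas phase. For the two sides the calculation reports a -23.6 kcal/mol reaction energy between the separate, relaxed molecules of the two sides, in electronic energy at B3LYP-D3(BJ)/def2-SVP in the gas phase.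

The first single point keeps the basis set and removes the dispersion term. It yields a barrier of 28.7 kcal/mol above the separated molecules, in electronic energy at B3LYP/def2-SVP//B3LYP-D3(BJ)/def2-SVP in the gas phase. Its figure for the two sides is a -13.3 kcal/mol reaction energy between the separate, relaxed molecules of the two sides, in electronic energy at B3LYP/def2-SVP//B3LYP-D3(BJ)/def2-SVP in the gas phase. And the dispersion term itself? At B3LYP-D3(BJ)/def2-SVP, in electronic energy, the D3(BJ) dispersion term lowers the barrier, counted from the separated molecules, by 12.2 kcal/mol.

The next single point changes the basis set while staying with the same functional and leaving out the dispersion term. Here the step has a barrier of 28.9 kcal/mol above the separated molecules, in electronic energy at B3LYP/6-31G(d)//B3LYP-D3(BJ)/def2-SVP in the gas phase. The two sides stand apart by a -12.8 kcal/mol reaction energy between the separate, relaxed molecules of the two sides, in electronic energy at B3LYP/6-31G(d)//B3LYP-D3(BJ)/def2-SVP in the gas phase. Set against B3LYP-D3(BJ)/def2-SVP, B3LYP/6-31G(d)//B3LYP-D3(BJ)/def2-SVP raises the barrier, counted from the separated molecules, by 12.4 kcal/mol; both barriers are in electronic energy in the gas phase.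

The last single point turns to another functional, with the dispersion term and the basis set of the geometry. It yields a barrier of 14.6 kcal/mol above the separated molecules, in electronic energy at PBE0-D3(BJ)/def2-SVP//B3LYP-D3(BJ)/def2-SVP in the gas phase. For the two sides it has a -31.8 kcal/mol reaction energy between the separate, relaxed molecules of the two sides, in electronic energy at PBE0-D3(BJ)/def2-SVP//B3LYP-D3(BJ)/def2-SVP in the gas phase. Set against B3LYP-D3(BJ)/def2-SVP, PBE0-D3(BJ)/def2-SVP//B3LYP-D3(BJ)/def2-SVP lowers the barrier, counted from the separated molecules, by 1.9 kcal/mol; both barriers are in electronic energy in the gas phase.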